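`c1coc(C[S:3][O:6][CH2:9][C:8]#[CH:7])n1`

C7-S3 has to be made and C9-O6 has to be broken: `c1coc(C[S:3][O:6][CH2:9][C:8]#[CH:7])n1>>c1coc(C[S@:3]([CH:7]=[C:8]=[CH2:9])=[O:6])n1`. The step drawn here, read from left to right, is a [2,3]-sigmatropic rearrangement of a propargylic sulfenate to an allenyl sulfoxide.

Left side: S3 has two single bonds, one to O6 and one to a methylene carbon. That methylene hangs on the oxazole ring, at the ring carbon between the ring oxygen and the ring nitrogen. O6 carries the propargyl chain. C9 is its methylene end, joined by a single bond to C8, and C8 is triple-bonded to C7, a terminal carbon with one hydrogen.

Right side: a sulfoxide with an allenyl group on sulfur. C7 bears one hydrogen and is the carbon bonded to S3. O6 is a terminal oxygen whose only partner is S3, and O6-S3 rises to a double bond. C8-C9 rises to a double bond, and C7-C8, triple on the left, is drawn double on the right, which makes C8 the middle carbon of the allene and C9 a terminal methylene. S3 carries three different groups, and the product is drawn with one configuration at sulfur. At the transition state, S3, O6, C9, C8 and C7 form a ring of five atoms.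

The two levels differ in how the energy is computed, not in the structures: the geometries are those of B3LYP-D3(BJ)/def2-SVP; each reaction energy is taken between the reactant and the product, each at its lowest located minimum; electronic energies in the gas phase are used throughout. This step's reaction energy is -2.6 kcal/mol at M06-2X/def2-TZVP and -5.2 kcal/mol at ωB97M-V/def2-TZVP, a shift of -2.6 kcal/mol. Among the 138 steps counted for this class, the median shift is -2.6 kcal/mol, with eight of ten between -3.4 kcal/mol and -1.9 kcal/mol; among those counted, this step lies inside that span. On a further step of the class, take 2.6 kcal/mol off the value at M06-2X/def2-TZVP, and the result estimates that step's reaction energy at ωB97M-V/def2-TZVP; 0.8 kcal/mol is the margin (how far that span reaches from its median); that margin is on the change of level alone. On this step -2.6 kcal/mol less 2.6 kcal/mol gives -5.2 kcal/mol, which is the value computed at ωB97M-V/def2-TZVP to the tenth; the rule aside, 2.6 kcal/mol separates the value at M06-2X/def2-TZVP from the value at ωB97M-V/def2-TZVP.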